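In `C[C:3]#[N+:1][N-:5]c1ccccc1` a methyl group sits on C3 and a phenyl ring on N5, and N1 stands between these two atoms, with its positive formal charge beside the negative one on N5. In `Br[C:6]#[CH:8]` a bromine atom sits on C6 and a hydrogen on C8. The product as drawn is `C[c:3]1[n:1][n:5](-c2ccccc2)[cH:8][c:6]1Br`.

As drawn, from left to right, this step is a 1,3-dipolar cycloaddition of a nitrile imine to an alkyne.

Two bonds form, C3-C6 and N5-C8: the carbon bearing the methyl group joins the carbon bearing bromine, and the nitrogen bearing the phenyl ring joins the carbon bearing hydrogen. The new ring in the product has five members.

How high is the barrier of this step? Which kind of energy does that number belong to, and from which zero is it counted? What follows is electronic energy at ωB97M-V/def2-TZVP on geometries from B3LYP-D3(BJ)/def2-SVP in the gas phase, with each barrier counted from the separated molecules, wherever nothing else is named. The saddle point carries a barrier of 6.4 kcal/mol in electronic energy above the separated molecules at ωB97M-V/def2-TZVP//B3LYP-D3(BJ)/def2-SVP in the gas phase.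

What becomes of that number when the energy is something other than bare electronic energy? Zero-point energy brings a barrier of 6.8 kcal/mol in electronic energy with zero-point energy above the separated molecules at ωB97M-V/def2-TZVP//B3LYP-D3(BJ)/def2-SVP in the gas phase. Enthalpy brings a barrier of 6.5 kcal/mol in enthalpy above the separated molecules at ωB97M-V/def2-TZVP//B3LYP-D3(BJ)/def2-SVP in the gas phase.

And the free energy? The free energy of activation is the difference in Gibbs energy between the saddle point and the starting state, the quantity that enters the rate of a step. Here the calculation finds a barrier of 17.6 kcal/mol in free energy (harmonic, 1 atm) above the separated molecules at ωB97M-V/def2-TZVP//B3LYP-D3(BJ)/def2-SVP in the gas phase. Treating the low modes after Grimme gives a barrier of 18.4 kcal/mol in free energy (low modes after Grimme, 1 atm) above the separated molecules at ωB97M-V/def2-TZVP//B3LYP-D3(BJ)/def2-SVP in the gas phase.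

What does the standard state do to these two free energies? The harmonic treatment now has a barrier of 15.7 kcal/mol in free energy (harmonic, 1 M) above the separated molecules at ωB97M-V/def2-TZVP//B3LYP-D3(BJ)/def2-SVP in the gas phase. The treatment after Grimme now has a barrier of 16.5 kcal/mol in free energy (low modes after Grimme, 1 M) above the separated molecules at ωB97M-V/def2-TZVP//B3LYP-D3(BJ)/def2-SVP in the gas phase.

Every barrier so far starts from the two separated molecules. The path also offers a second zero, the complex of the two partners. Counted from there, the step has a barrier of 11.1 kcal/mol in electronic energy above the complex of the two partners at ωB97M-V/def2-TZVP//B3LYP-D3(BJ)/def2-SVP in the gas phase. The free energy from that zero comes out as a barrier of 13.7 kcal/mol in free energy (harmonic, 1 atm) above the complex of the two partners at ωB97M-V/def2-TZVP//B3LYP-D3(BJ)/def2-SVP in the gas phase.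

How far apart do the two zeros lie? Counted from the complex of the two partners the barrier in electronic energy at B3LYP-D3(BJ)/def2-SVP in the gas phase is 5.8 kcal/mol higher than counted from the separated molecules. One caution: in a basis of this size each partner borrows the other's basis functions once the two are close, which lowers the complex and the transition state by a few kcal/mol against the separated molecules (basis-set superposition).

Where does the step lead? The path has a reaction energy that comes to -110.1 kcal/mol in electronic energy between the minima at the two ends of the path at ωB97M-V/def2-TZVP//B3LYP-D3(BJ)/def2-SVP in the gas phase. It also has a reaction energy that comes to -106.5 kcal/mol in electronic energy between the minima at the two ends of the path at B3LYP-D3(BJ)/def2-SVP in the gas phase.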